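`N[C:8](C1[CH2:5][CH:1]1[OH:7])=[O:9]`

The hydroxyl group O7-H7 sits on C1 of a cyclopropane ring, and the unlabelled ring carbon next to C1 carries the amide group, with C8 as its carbonyl carbon and O9 as its oxygen: `N[C:8](C1[CH2:5][CH:1]1[OH:7])=[O:9]>>N[C:8]1([OH:9])C([CH:1]=[O:7])[CH2:5]1`. The bonds that change in this step: a carbon-carbon bond forms, a hydrogen-oxygen bond forms, a carbon-carbon bond breaks, a hydrogen-oxygen bond breaks, a carbon-oxygen single bond becomes a double bond and a carbon-oxygen double bond becomes a single bond; the members of its class, steps that start from one molecule, drawn from two public data sets and recomputed here, share this pattern. Of a structure only the changing bonds, and which of them have an atom in common, decide on membership; 10 non-hydrogen atoms is the largest member's size. C5 is the methylene corner of the ring, bonded to C1 and to the unlabelled carbon. C1 bears one hydrogen besides O7, and C8 carries the amino group besides O9. In this step the ring bond C1-C5 breaks and C5-C8 forms. H7 passes from one oxygen to the other: the O7-H7 bond breaks and the O9-H7 bond forms. C1-O7 rises to a double bond, and C8-O9 drops to a single bond. At the saddle point the reacting atoms C1, C5, C8, O9, H7 and O7 form a ring of six atoms. The new cyclopropane ring of the product consists of C5, C8 and the unlabelled carbon; C8 now bears the amino group and the hydroxyl group O9-H7, and C1 is the carbon of a formyl group on the unlabelled ring carbon. On geometries from B3LYP-D3(BJ)/def2-SVP throughout: electronic energies in the gas phase, with barriers from the minimum at the reactant end of the path. This step's barrier is 50.2 kcal/mol at B3LYP-D3(BJ)/def2-SVP and 55.4 kcal/mol at ωB97M-V/def2-TZVP: it moves by +5.2 kcal/mol. That move has a median of +4.3 kcal/mol in its class (178 steps computed alike) and runs from +1.9 kcal/mol to +7.0 kcal/mol in eight of ten: this step lies inside that span. Add the class's median to a barrier at B3LYP-D3(BJ)/def2-SVP: in eight of ten or more of these steps the sum lay within 2.7 kcal/mol of the barrier at ωB97M-V/def2-TZVP; on a next step of the class allow for as much. This step itself: 50.2 kcal/mol at B3LYP-D3(BJ)/def2-SVP against 55.4 kcal/mol at ωB97M-V/def2-TZVP, 5.2 kcal/mol apart; with the median added 54.5 kcal/mol, 0.9 kcal/mol apart: within the allowance. The 178 steps counted include this step.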